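In the reactant of `CC(=O)[C-:3]([N+:2](CC(C)C)=[CH2:6])[C:4](C)=[O:7]>>CC(=O)[C:3]1=[C:4](C)[O:7][CH2:6][N:2]1CC(C)C`, C3 carries two acetyl groups, and the carbonyl of one of them is C4 and O7, with a methyl group on C4. An isobutyl group sits on N2, next to C3.

As drawn, from left to right, this step is a ring closure of an acyl azomethine ylide to a 4-oxazoline.

Where do the formal charges lie in the reactant `[CH2:6]=[N+:2](CC(C)C)[C-:3](C(C)=O)[C:4](C)=[O:7]`? C3 bears a negative formal charge and N2 a positive one. N2 is bonded to C3 and to the isobutyl group, and by a double bond to the methylene carbon C6.

Which bonds change? C6-O7 forms, between the methylene end and the carbonyl oxygen. N2-C6 drops to a single bond. C4-O7 drops to a single bond, and C3-C4 rises to a double bond.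

What is new in the product `CC(=O)[C:3]1=[C:4](C)[O:7][CH2:6][N:2]1CC(C)C`? It has a five-membered ring, closed through the new bond from O7 to C6. C3 and N2 are now neutral, and the new ring double bond bears the methyl group at C4 and the other acetyl group at C3.

Electronic energies in the gas phase, barriers from the reactant at its lowest located minimum; both levels on geometries from B3LYP-D3(BJ)/def2-SVP. Between B3LYP-D3(BJ)/def2-SVP and B3LYP-D3(BJ)/def2-TZVP this step's barrier moves by +1.2 kcal/mol: from 2.1 kcal/mol to 3.3 kcal/mol. In its class the 55 steps computed alike have a median move of -0.4 kcal/mol; between -1.2 kcal/mol and +0.2 kcal/mol fall eight of ten moves: this step lies over the upper end of that span. At -0.4 kcal/mol the class's median move adds little, so the allowance matters most; for a next step computed alike expect the barrier at B3LYP-D3(BJ)/def2-TZVP within 0.8 kcal/mol of its barrier at B3LYP-D3(BJ)/def2-SVP plus the class's median: eight of ten or more of the steps counted came within the allowance. If nothing is added, this step's barrier at B3LYP-D3(BJ)/def2-SVP is 1.2 kcal/mol off the one at B3LYP-D3(BJ)/def2-TZVP; after the median is added the sum, 1.7 kcal/mol, stands 1.6 kcal/mol away, outside the allowance; on this step the median added makes the miss larger, not smaller. The 55 steps counted include this step.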